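`C/[N+:3]([CH2-:5])=[CH:6]\[C:4](C)=O.C/[CH:1]=[CH:7]\CC#N`

What happens in this cycloaddition when the group on C7 is a trifluoromethyl group in place of a cyanomethyl group?

Start with what both reactions share. The dipole is `[CH2-:5]/[N+:3](C)=[CH:6]/[C:4](C)=O` in both: a chain of C5, N3 and C6, with a methyl group on N3 and an acetyl group on C6. The alkene keeps its frame as well, with a methyl group on C1 and the varied group on C7. The cyanomethyl reaction as drawn is `C/[N+:3]([CH2-:5])=[CH:6]\[C:4](C)=O.C/[CH:1]=[CH:7]\CC#N>>C[N:3]1[CH2:5][C@@H:7](CC#N)[C@@H:1](C)[C@H:6]1[C:4](C)=O`. Two bonds form, C6-C1 and C5-C7, and C1-C7 and N3-C6 each drop to a single bond. The product of either reaction holds a five-membered ring with one nitrogen atom in it. The trifluoromethyl partner is `C/C=C\C(F)(F)F`, and everything else in its reaction is as in the cyanomethyl reaction.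

Now place the change. The varied group stands directly on C7, an atom that gains a bond. In the cyanomethyl member a methylene unit stands between C7 and the cyano group; in the trifluoromethyl member C7 carries the carbon with the three fluorine atoms. Two things are open. What does the swap do to the barrier? And what does it do at the transition state, bond by bond?

The barrier comes first. For the energies, the level is ωB97M-V/def2-TZVP//B3LYP-D3(BJ)/def2-SVP in the gas phase, the energies are given in electronic energy and a barrier is counted from the separated molecules, unless something else is named. In the calculation, going from the trifluoromethyl member to the cyanomethyl member raises the barrier in electronic energy above the separated molecules at ωB97M-V/def2-TZVP//B3LYP-D3(BJ)/def2-SVP in the gas phase by 2.8 kcal/mol, from 0.5 kcal/mol to 3.3 kcal/mol.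

Now look at each member's transition state. To read them, note that the bond orders are of Wiberg's kind, in the IAO basis and the charges are IAO charges, at B3LYP-D3(BJ)/def2-SVP. The bond to ask about next is C5-C7, which forms at the carbon carrying the group. How far has it come in each member? The share of its change in bond order that C5-C7 has made at the transition state of the cyanomethyl member, 37%, is larger than that at the transition state of the trifluoromethyl member, 29%. And how does it stand against the other new bond in the trifluoromethyl member? C5-C7 and C6-C1 are about equally far along at the transition state of the trifluoromethyl member.

Turn next to C6-C1 and to the two ends of the dipole. The two members are about the same in the share of its change in bond order that C6-C1 has made, the charge on C6 and the charge on C5, all at the transition state.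

The alkene carbons remain. At the carbon that bears the group, the charge on C7 at the transition state of the cyanomethyl member, -0.16 e, is more positive than that at the transition state of the trifluoromethyl member, -0.25 e. At its neighbour, the charge on C1 at the transition state of the trifluoromethyl member, -0.11 e, is more positive than that at the transition state of the cyanomethyl member, -0.14 e.

Where do these saddle points sit on the path? The transition state is early in both members.

And where does the step end, once the ring has closed? The reaction energy in electronic energy between the separate, relaxed molecules of the two sides at ωB97M-V/def2-TZVP//B3LYP-D3(BJ)/def2-SVP in the gas phase for the trifluoromethyl member, -60.9 kcal/mol, and that for the cyanomethyl member, -61.1 kcal/mol, are about the same.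

How far does the effect on the barrier hang on the method? The barrier in electronic energy above the separated molecules at B3LYP-D3(BJ)/def2-SVP in the gas phase for the cyanomethyl member, -0.7 kcal/mol, is higher than that for the trifluoromethyl member, -3.9 kcal/mol.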